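`c1ccc(C[C@H:3]2[CH:7]=[CH:2][CH2:8]2)cc1>>c1ccc(C/[CH:3]=[CH:7]/[CH:2]=[CH2:8])cc1`

`O=[N+]([O-])c1cccc([C@@H:3]2[CH:7]=[CH:2][CH2:8]2)c1>>O=[N+]([O-])c1cccc(/[CH:3]=[CH:7]/[CH:2]=[CH2:8])c1`

The two reactions drawn here belong to one class: read from left to right, each is an electrocyclic ring opening of a cyclobutene.

The single change between the two structures is the group on C3: the benzyl member carries a benzyl group there, and the 3-nitrophenyl member carries a 3-nitrophenyl group. Each starting molecule is a cyclobutene, a four-membered carbon ring with one double bond. The ring runs C3, C7, C2, C8 and back to C3: C7-C2 is the double bond, C8 is a ring methylene, and C3 holds one hydrogen and the group. In both reactions C3-C8 breaks and the ring opens. Atoms unbonded in the reactant stay unbonded. Then C3-C7 rises to a double bond, C2-C8 rises to a double bond, and C7-C2 drops to a single bond. The changed group sits directly on C3, an atom of the bond that breaks. In the benzyl member, a methylene joins C3 to an unsubstituted phenyl ring. In the 3-nitrophenyl member, a benzene ring is bonded directly to C3, and one ring carbon lies between the ring carbon on C3 and the ring carbon bearing the nitro group. Each product is an open-chain diene ending in a methylene at C8, with the double bond at C3 drawn trans. The benzyl member's diene keeps its methylene link to the phenyl ring, and the 3-nitrophenyl member's diene is bonded directly to the nitro-bearing ring.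

The barriers are given in electronic energy, all of them at B3LYP-D3(BJ)/def2-SVP; which barrier is the lower is said only for gaps over 1.0 kcal/mol; one set of geometries, from the gas phase, serves both media; the two barriers have the same kind of zero: the reactant at its lowest located minimum.

For the benzyl member the barrier in the gas phase is 33.4 kcal/mol, for the 3-nitrophenyl member it is 28.0 kcal/mol; between the two lies a gap of 5.4 kcal/mol, the 3-nitrophenyl member being the lower.

In a conductor-like polarizable continuum model of acetonitrile the barrier is 33.0 kcal/mol for the benzyl member and 27.8 kcal/mol for the 3-nitrophenyl member; the gap is 5.2 kcal/mol, and the lower barrier is the 3-nitrophenyl member's.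

Between the gas phase and the conductor-like model of acetonitrile the two barriers move by -0.4 kcal/mol (the benzyl member) and -0.2 kcal/mol (the 3-nitrophenyl member); taken as the 3-nitrophenyl member's barrier less the benzyl member's, the gap is -5.4 kcal/mol in the gas phase and -5.2 kcal/mol in the conductor-like model of acetonitrile, a move of 0.2 kcal/mol.

Among 177 counted pairs that 120 reactions of the class form, the same change of medium moves a barrier by 0.2 kcal/mol in the median and a pair's gap by 0.2 kcal/mol, sizes without sign; eight of ten gaps move by 0.4 kcal/mol or less; of the 110 pairs whose gap is called in the gas phase, the order in the conductor-like model of acetonitrile is the same in 108, the reverse in none and too close to call in 2; this pair is one of those counted.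

As for a further pair of this class, the gap in the conductor-like model of acetonitrile is usually found within 0.4 kcal/mol of the gap in the gas phase; a barrier by itself moves by 0.2 kcal/mol in the median, no further than a gap (0.2 kcal/mol); the 0.4 kcal/mol comes from the spread of the gaps' moves and says nothing of the error of the continuum model.

This pair's own move of the gap, 0.2 kcal/mol, lies within the 0.4 kcal/mol that covers eight cases of ten; the order of the two holds, with the 3-nitrophenyl member the lower in the gas phase as in the conductor-like model of acetonitrile.

How often such an estimate holds was counted on some computed cases of the class; for further cases it may hold less often.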